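Question: what does the step `C/[N:4]=[N+:3](\C)[N-:2]c1ccc(Br)cc1.FC(F)(F)[C:5]#[CH:7]>>C[N:4]1[N:3](C)[N:2](c2ccc(Br)cc2)[CH:7]=[C:5]1C(F)(F)F` do to its bonds, and what does its reaction energy come to?

The ring of atoms in which the bonds change has five members: N2, N3 and N4 from the open chain of `C/[N:4]=[N+:3](\C)[N-:2]c1ccc(Br)cc1`, and C5 and C7 from the triple bond of `FC(F)(F)[C:5]#[CH:7]`. The step drawn here, read from left to right, is a 1,3-dipolar cycloaddition of an azimine to an alkyne.

The azimine is a chain of three nitrogens, neutral overall, with a positive formal charge on N3, a negative formal charge on N2 and a double bond joining N3 to N4. A methyl group stands on N4 and another on N3, and a para-bromophenyl group stands on N2. The alkyne is terminal: C7 carries the hydrogen and C5 carries the trifluoromethyl group.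

The product side is one molecule, `C[N:4]1[N:3](C)[N:2](c2ccc(Br)cc2)[CH:7]=[C:5]1C(F)(F)F`, with a five-membered ring of three nitrogens and two carbons and no formal charge on any atom. Two bonds are new there. N4-C5 joins the methyl-bearing end of the chain to the carbon with the trifluoromethyl group, and N2-C7 joins the aryl-bearing end to the carbon with the hydrogen. N4-N3 drops to a single bond. C5-C7 drops from a triple bond to a double bond, which stands in the ring. No drawn connection between two atoms breaks.

Throughout this class two molecules become one; geometries, harmonic frequencies and energies are all computed at B3LYP-D3(BJ)/def2-SVP in the gas phase; the two reaction energies told here are taken between the separate, relaxed molecules of the two sides, as the product side's energy less the reactant side's; free energies are for ideal gases at 298.15 K, each species at 1 atm. This step's reaction energy is -62.7 kcal/mol in electronic energy and -46.4 kcal/mol in free energy: a correction of +16.3 kcal/mol. By itself the entropy term is +13.3 kcal/mol: of two molecules' translation and rotation only one molecule's is left in the product; zero-point energy and thermal enthalpy make up the other +3.0 kcal/mol of the correction. For the 22,021 computed steps of whatever class in which two molecules become one, the largest with 28 non-hydrogen atoms, the middle one of the corrections is +18.1 kcal/mol; four in five stay between +16.1 kcal/mol and +19.7 kcal/mol; a step of an unknown class can go by this: add 18.1 kcal/mol to its electronic reaction energy, give or take 2.0 kcal/mol. That margin comes from the classes counted, most of them cycloadditions, and does not hold for every class: many steps that join two molecules add only about 15 kcal/mol. In this class by itself 413 steps are counted: a median correction of +17.3 kcal/mol, with four in five from +15.5 kcal/mol to +18.9 kcal/mol; the step told here stands inside that range. The finer rule puts the reaction energy in free energy of a further step of the class at its electronic reaction energy plus 17.3 kcal/mol, margin 1.8 kcal/mol (how far that range reaches from its median); both margins are on the correction between the two kinds of energy, neither on the level's own error. For this step the coarser estimate is -44.6 kcal/mol, the computed value -46.4 kcal/mol: 1.8 kcal/mol away, inside the coarser rule's margin of 2.0 kcal/mol. By the class's median, -62.7 kcal/mol plus 17.3 kcal/mol, the estimate for this step is -45.4 kcal/mol: a gap of 1.0 kcal/mol to the computed -46.4 kcal/mol, inside the class's margin of 1.8 kcal/mol; of the two the class's rule lands nearer.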